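`COC(=O)C[N:6]=[N+:1]=[N-:3].CO[C:2](C)=[CH2:7]>>COC(=O)C[N:6]1[N:1]=[N:3][CH2:7][C@@:2]1(C)OC`

`COC(=O)C[N:6]=[N+:1]=[N-:3].C[C:2](CO)=[CH2:7]>>COC(=O)C[N:6]1[N:1]=[N:3][CH2:7][C@:2]1(C)CO`

Each of the two reactions drawn here, read from left to right, is a 1,3-dipolar cycloaddition of an azide to an alkene.

Both the methoxy member and the hydroxymethyl member start from one azide, methyl azidoacetate, in which a methylene stands between the ester group and the azide nitrogen N6; N1 is the central nitrogen of the azide and N3 its terminal one. Both alkene partners end in a methylene carbon, C7, doubly bonded to C2, and in each C2 carries a methyl group. In both reactions two new bonds form, N6-C2 and N3-C7. N6-N1 drops to a single bond, C2-C7 drops to a single bond, and no pair of bonded atoms comes apart. The one group that is changed sits on C2, an atom that gains a bond: in the methoxy member it is a methoxy group, attached through its oxygen, and in the hydroxymethyl member a hydroxymethyl group, attached through its carbon, with the hydroxyl on the next atom out. Each product is a five-membered ring of N6, N1, N3, C7 and C2, with a double bond between N1 and N3 and the ester-bearing methylene on N6. In that ring C2 is bonded to N6, C7, the methyl group and the changed group.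

Every barrier below is an electronic energy in the gas phase; the zero of both barriers is the separated molecules; at 1.0 kcal/mol or less a gap counts as too close to call; one set of geometries, from B3LYP-D3(BJ)/def2-SVP, serves both levels.

At B3LYP-D3(BJ)/def2-SVP one finds a barrier of 11.9 kcal/mol for the methoxy member and of 6.5 kcal/mol for the hydroxymethyl member; the hydroxymethyl member's is the lower by 5.4 kcal/mol.

At ωB97M-V/def2-TZVP the calculation gives 19.4 kcal/mol for the methoxy member and 15.0 kcal/mol for the hydroxymethyl member: the hydroxymethyl member has the lower barrier, by 4.4 kcal/mol.

Set against B3LYP-D3(BJ)/def2-SVP, ωB97M-V/def2-TZVP moves the methoxy member's barrier by +7.5 kcal/mol and the hydroxymethyl member's by +8.5 kcal/mol; the gap, the hydroxymethyl member's barrier less the methoxy member's, goes from -5.4 kcal/mol to -4.4 kcal/mol: a move of 1.0 kcal/mol.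

Taking the counted pairs of the class together, 490 pairs of 505 reactions, the same change of level moves a barrier by 6.2 kcal/mol in the median and a pair's gap by 0.4 kcal/mol, sizes without sign; eight of ten gaps move by 0.8 kcal/mol or less; the order that is called at B3LYP-D3(BJ)/def2-SVP, in 278 pairs, stands at ωB97M-V/def2-TZVP in 240, is turned round in none and is too close to call in 38; the count takes in this pair too.

Turning to a further pair of the class, the estimate of the gap at ωB97M-V/def2-TZVP is the gap at B3LYP-D3(BJ)/def2-SVP, to within 0.8 kcal/mol in eight cases of ten; the barriers themselves move at least twice as far: 6.2 kcal/mol in the median against 0.4 kcal/mol; the 0.8 kcal/mol comes from the spread of the gaps' moves and says nothing of the error of either level.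

This pair's own move of the gap, 1.0 kcal/mol, lies beyond the 0.8 kcal/mol that covers eight cases of ten; the hydroxymethyl member has the lower barrier at B3LYP-D3(BJ)/def2-SVP and at ωB97M-V/def2-TZVP alike: the order holds.

How often such an estimate holds was counted on some computed cases of the class; for further cases it may hold less often.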